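In the reaction `COC/[C:2]([CH-:3][N+:9]#[C:5]C)=[N:4]\C>>COC[c:2]1[cH:3][n:9][c:5](C)[n:4]1C`, a methyl group sits on C5, a second methyl group on N4, a methoxymethyl group on C2 and a single hydrogen on C3. The step drawn here, read from left to right, is a ring closure of a C-imidoyl nitrile ylide to an imidazole. The reactant, `C[C:5]#[N+:9][CH-:3]/[C:2](COC)=[N:4]/C`, is an open chain with two formal charges of opposite sign: C3 carries the negative charge and N9 the positive one. In this chain, C5 is the carbon end of a triple bond to N9, and N4 is the nitrogen end of a double bond to C2. The product, `COC[c:2]1[cH:3][n:9][c:5](C)[n:4]1C`, is an imidazole, a five-membered ring with two nitrogen atoms, and it is drawn with no formal charge. One bond is new on the product side: C5-N4, which closes the ring by joining the two ends of the chain. No bond is gone as drawn; the other changes are changes of bond order. C2-N4 drops to a single bond. C3-C2 rises to a double bond. C5-N9, a triple bond in the reactant, is a double bond in the product. Geometries, harmonic frequencies and energies are all computed at B3LYP-D3(BJ)/def2-SVP in the gas phase; in this class one molecule becomes another; both reaction energies are differences between the reactant and the product, each at its lowest located minimum, product side less reactant side. This step's reaction energy is -64.7 kcal/mol in electronic energy and -61.2 kcal/mol with zero-point energy: a correction of +3.5 kcal/mol. Every vibration keeps some energy even at absolute zero, its zero-point energy; no molecule is gained or lost here, so the correction reflects stiffer or softer vibrations, not more or fewer of them. Taking every class together, over 14,077 computed steps in which one molecule becomes another, none larger than 26 non-hydrogen atoms, the median correction is 0.0 kcal/mol, four in five from -0.9 kcal/mol to +1.8 kcal/mol; for any such step of a class not counted here the electronic reaction energy stands as the estimate; margin 1.8 kcal/mol. Set apart as this class, 43 counted steps show a median correction of +3.0 kcal/mol, with +2.7 kcal/mol to +3.3 kcal/mol for four in five; this step's own correction lies over that range. The finer rule puts the reaction energy with zero-point energy of a further step of the class at its electronic reaction energy plus 3.0 kcal/mol, margin 0.3 kcal/mol, as far as that range reaches from the median; the margins told here describe the correction's spread, not the reaction energy's accuracy. On this step the coarser rule adds nothing: -64.7 kcal/mol against -61.2 kcal/mol computed, 3.5 kcal/mol apart, outside the coarser rule's margin of 1.8 kcal/mol. The class's rule, worked likewise: -64.7 kcal/mol plus 3.0 kcal/mol gives -61.7 kcal/mol, 0.5 kcal/mol from the computed -61.2 kcal/mol, outside the class's margin of 0.3 kcal/mol; on this step the class's rule is the closer of the two.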